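`F[B-:3](F)([CH2:2][CH:4]=[CH2:7])[N+:1](C1OCCO1)=[CH2:9]`

Which of C7-C9 and C2-B3 has to be made, and which broken, in `F[B-:3](F)([CH2:2][CH:4]=[CH2:7])[N+:1](C1OCCO1)=[CH2:9]>>F[B:3](F)[N:1](C1OCCO1)[CH2:9][CH2:7][CH:4]=[CH2:2]`?

As drawn, from left to right, this step is a transfer of the allyl group from boron to the imine carbon within the adduct of an allylborane with an imine, over a ring of six, giving an aminoborane.

C7-C9 forms and C2-B3 breaks.

What stands at the reacting atoms of the reactant `C=CC[B-](F)(F)[N+](=C)C1OCCO1`?

B3 carries two fluorines, the allyl group through C2, and N1, and it bears the formal negative charge. N1 bears the formal positive charge. It is double-bonded to C9, a methylene end with two hydrogens, and its third substituent is a carbon of a saturated five-membered ring, the carbon that stands between the ring's two oxygens. Within the allyl group, C2 is a methylene bonded to C4, and C4 is double-bonded to the terminal C7.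

What becomes of the other drawn bonds in the product `C=CCCN(B(F)F)C1OCCO1`?

C4-C2 rises to a double bond, and C7-C4 drops to a single bond. N1-C9 drops to a single bond. C2 is now the methylene end of a chain of four carbons on N1, running C9, C7, C4, C2. B3 has three neighbours, two fluorines and N1, and neither B3 nor N1 bears a formal charge.

One level serves throughout, B3LYP-D3(BJ)/def2-SVP, and the energies are electronic; the geometries are those optimised in the gas phase, and a solvent model enters by single-point energies on them; as its zero a barrier has the reactant at its lowest located minimum. This step's barrier stands at 9.7 kcal/mol in the gas phase and at 11.1 kcal/mol in a conductor-like polarizable continuum model of toluene, and the shift is +1.4 kcal/mol. Looking at all 81 counted steps of this class, the median of the shifts is +1.2 kcal/mol, and +0.5 kcal/mol to +1.8 kcal/mol is the span of eight in ten; this step, itself counted, lies within that span. For a further step that belongs to this class, add 1.2 kcal/mol to its barrier in the gas phase to estimate the one in the conductor-like model of toluene, in most cases within 0.7 kcal/mol, the farthest that the span runs from its median; the margin is as wide as the shift scatters in the class and says nothing of a model's accuracy; more than half of the median shift is margin here (0.7 kcal/mol of 1.2 kcal/mol): the direction carries to a further step, the size much less so. With this step's own numbers the rule reads 9.7 kcal/mol plus 1.2 kcal/mol, or 10.9 kcal/mol, while the conductor-like model of toluene gives 11.1 kcal/mol, a distance of 0.2 kcal/mol, inside the margin; with nothing added the gap would be 1.4 kcal/mol.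

How often such an estimate holds was counted on some computed cases of the class; for further cases it may hold less often.

The path computed for this step runs through the boat saddle point.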